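Before I trust any barrier, I look at what is sitting on the atoms that have to react. Here is the step as drawn: `NC[CH:8](N)[N:3]=O.C[NH:1]O>>C[N:1](O)[N:3]=O.NC[CH2:8]N`. On the left, C8 carries an amino group, an aminomethyl group, one hydrogen of its own and, through N3, the nitroso group. In the partner `C[NH:1]O`, N1 carries a methyl group, a hydroxyl group and the hydrogen H1.

Comparing the two sides tells me what has to happen. The nitroso group leaves carbon for nitrogen, and H1 makes the opposite trip. C8-N3 breaks and H1-N1 breaks, while C8-H1 forms and N1-N3 forms. The methyl, hydroxyl and amino groups stay where they are. One product, `NC[CH2:8]N`, has a second hydrogen on C8, and the other, `C[N:1](O)[N:3]=O`, has the nitroso group on N1.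

At the saddle point, the reacting atoms C8, H1, N1 and N3 form a ring of four atoms. That saddle point and the minima on both sides were optimised at B3LYP-D3(BJ)/def2-SVP, and every other level here is a single point on those geometries. As a synthetic chemist I have two plain questions. How high is the barrier for this swap? And when a paper quotes such a barrier, how much of the figure is tied to the level behind it?

Unless something else is named, an energy here is an electronic energy at B3LYP-D3(BJ)/def2-SVP in the gas phase, and a barrier is counted from the separated molecules. The figure to start from is a barrier in electronic energy above the separated molecules at B3LYP-D3(BJ)/def2-SVP in the gas phase that comes to 44.3 kcal/mol. On those same structures, the calculation gives a barrier in electronic energy above the separated molecules at B3LYP/def2-SVP//B3LYP-D3(BJ)/def2-SVP in the gas phase that comes to 49.5 kcal/mol. The next single point brings a barrier in electronic energy above the separated molecules at M06-2X/def2-TZVP//B3LYP-D3(BJ)/def2-SVP in the gas phase that comes to 64.4 kcal/mol. The remaining one comes out with a barrier in electronic energy above the separated molecules at ωB97M-V/def2-TZVP//B3LYP-D3(BJ)/def2-SVP in the gas phase that comes to 63.4 kcal/mol.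

Now the overall balance between the two sides of the drawn equation, with the levels in the same order. The count starts with a reaction energy in electronic energy between the separate, relaxed molecules of the two sides at B3LYP-D3(BJ)/def2-SVP in the gas phase that comes to -14.3 kcal/mol. Then comes a reaction energy in electronic energy between the separate, relaxed molecules of the two sides at B3LYP/def2-SVP//B3LYP-D3(BJ)/def2-SVP in the gas phase that comes to -14.8 kcal/mol. Next stands a reaction energy in electronic energy between the separate, relaxed molecules of the two sides at M06-2X/def2-TZVP//B3LYP-D3(BJ)/def2-SVP in the gas phase that comes to -8.4 kcal/mol. Beside it stands a reaction energy in electronic energy between the separate, relaxed molecules of the two sides at ωB97M-V/def2-TZVP//B3LYP-D3(BJ)/def2-SVP in the gas phase that comes to -8.6 kcal/mol.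

Back to the barrier, and to the gap between each single point and the level at which the structures were optimised. How wide is each gap for this saddle point? To begin with, going from B3LYP-D3(BJ)/def2-SVP to B3LYP/def2-SVP//B3LYP-D3(BJ)/def2-SVP, in electronic energy in the gas phase, raises the barrier, counted from the separated molecules, by 5.2 kcal/mol. In the same way, going from B3LYP-D3(BJ)/def2-SVP to M06-2X/def2-TZVP//B3LYP-D3(BJ)/def2-SVP, in electronic energy in the gas phase, raises the barrier, counted from the separated molecules, by 20.1 kcal/mol. Finally, going from B3LYP-D3(BJ)/def2-SVP to ωB97M-V/def2-TZVP//B3LYP-D3(BJ)/def2-SVP, in electronic energy in the gas phase, raises the barrier, counted from the separated molecules, by 19.2 kcal/mol.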